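`O=C1CC[N+:5](=[CH2:1])[N-:6]1.C[CH:9]=[CH2:3]`

What stays the same in both reactions can be read off the drawing before any number is trusted. Both use the same molecule, `O=C1CC[N+:5](=[CH2:1])[N-:6]1`, with a formal positive charge on N5 and a formal negative charge on the neighbouring N6. Two bonds form in both, C1-C3 and N6-C9. For the methyl member the whole step is `O=C1CC[N+:5](=[CH2:1])[N-:6]1.C[CH:9]=[CH2:3]>>C[C@@H:9]1[N:6]2C(=O)CC[N:5]2[CH2:1][CH2:3]1`. The methoxy member differs in its alkene alone: `CO[CH:9]=[CH2:3]` takes the place of `C[CH:9]=[CH2:3]`. The varied group stands on C9, an atom that gains a bond in the step.

What has to be known? Does the swap of methyl for methoxy touch the barrier at all? If it does, does the change stay at N6-C9, or does it reach C1-C3 as well? And where does the charge go?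

The barrier comes before anything else. Energies are given in electronic energy at ωB97M-V/def2-TZVP//B3LYP-D3(BJ)/def2-SVP in the gas phase and a barrier is counted from the separated molecules, unless something else is named. In the calculation, from the methyl member to the methoxy member the barrier in electronic energy above the separated molecules at ωB97M-V/def2-TZVP//B3LYP-D3(BJ)/def2-SVP in the gas phase goes down by 2.1 kcal/mol, from 8.3 kcal/mol to 6.2 kcal/mol. One number on the barrier leaves the transition states still to be looked at. Charges are IAO charges and bond orders are Wiberg bond orders in the IAO basis, at B3LYP-D3(BJ)/def2-SVP. Where on the path do they stand? The transition state is early in both members.

The group stands on C9. The bond to ask about next is N6-C9, and then C1-C3. How do these two compare where the methoxy group is present? Computed, at the transition state of the methoxy member, N6-C9 is less advanced than C1-C3. How evenly do the two bonds change in each member? The synchronicity at the transition state of the methyl member, 0.80, is larger than that at the transition state of the methoxy member, 0.64. Has the mean progress moved, or the charge on C1? On these two counts, the two members are about the same in the mean share of their change in bond order that the two forming bonds have made and the charge on C1, all at the transition state.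

That leaves the alkene carbons. What charge sits on C9, the carbon that bears the group? The charge on C9 at the transition state of the methoxy member, 0.12 e, is more positive than that at the transition state of the methyl member, -0.06 e. And on C3, at the other end of the same alkene? The charge on C3 at the transition state of the methyl member, -0.32 e, is more positive than that at the transition state of the methoxy member, -0.36 e.

Where does the step end for each member? Taken to the end of the step, the reaction energy in electronic energy between the separate, relaxed molecules of the two sides at ωB97M-V/def2-TZVP//B3LYP-D3(BJ)/def2-SVP in the gas phase for the methyl member, -46.7 kcal/mol, and that for the methoxy member, -46.6 kcal/mol, are about the same. A check remains on the barrier itself: the calculation finds that the barrier in electronic energy above the separated molecules at B3LYP-D3(BJ)/def2-SVP in the gas phase for the methyl member, 3.5 kcal/mol, is higher than that for the methoxy member, 0.7 kcal/mol.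

One atom remains, the partner of C9 in the new bond. What charge does N6 carry? The charge on N6 at the transition state of the methyl member, -0.31 e, is more positive than that at the transition state of the methoxy member, -0.35 e. Does the charge on N6 go along with the barrier here? In this pair the lower barrier in electronic energy above the separated molecules at ωB97M-V/def2-TZVP//B3LYP-D3(BJ)/def2-SVP in the gas phase goes with the more negative charge on N6 at the transition state.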